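At the reactant end of the path stands the open chain `COC(=O)N[C:8](COC/[CH:5]=[CH:1]/[CH:2]=[CH2:3])=[CH2:7]`. What has to be known first is simply what is joined to what. C5, C1, C2 and C3 are four carbons in a row, with double bonds between C5 and C1 and between C2 and C3, and C3 is a terminal methylene. C8 carries a nitrogen bearing a methoxycarbonyl group, and it has a double bond to the methylene carbon C7. A tether of a methylene, an oxygen and a second methylene links C8 to C5.

The other end has to be read just as carefully: `COC(=O)N[C@:8]12COC[C@H:5]1[CH:1]=[CH:2][CH2:3][CH2:7]2`. As drawn, this product holds a six-membered carbocycle fused to a five-membered ring that contains the oxygen. C5 and C8 are now neighbours and stereocentres, and C8 still carries the nitrogen.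

As drawn, from left to right, this step is an intramolecular Diels-Alder reaction.

Comparing the two drawings settles the bookkeeping. Two bonds form, C3-C7 and C5-C8. C2-C1 rises to a double bond, and C3-C2, C1-C5 and C7-C8 each drop to a single bond.

The drawings settle nothing else, and several things remain to be established. Where on the path does the transition state lie? How high is it? Do the two new bonds change together or one after the other? And what is the energy of the step from one end of the path to the other?

None of these can be answered until the terms are fixed. Here, barriers are counted from the minimum at the reactant end of the path; unless something else is named they are given in electronic energy, in the gas phase, at B3LYP-D3(BJ)/def2-SVP. Also, by bond order is meant the Wiberg bond order in the IAO basis.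

The thing to inspect is the separation of the atoms that must join, C3 from C7 and C5 from C8. In the calculation, at 3% of the stretch of the path in which the bonds change the electronic energy at B3LYP-D3(BJ)/def2-SVP in the gas phase is 8.8 kcal/mol above the minimum at the reactant end of the path, with C3-C7 at 2.62 Å (bond order 0.08), C5-C8 at 2.69 Å (0.04).

Next, the top of the climb has to be located. The transition state lies at 42% of the stretch of the path in which the bonds change, and judged by how far the bond changes have come, the transition state is early. A judgement of that kind needs its evidence, so what do the same two pairs of atoms look like in that region? The computed path answers: at 42% of the stretch of the path in which the bonds change the electronic energy at B3LYP-D3(BJ)/def2-SVP in the gas phase is 18.4 kcal/mol above the minimum at the reactant end of the path, with C3-C7 at 2.10 Å (bond order 0.46), C5-C8 at 2.40 Å (0.26).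

The height deserves a second check as well. This step has a barrier of 18.4 kcal/mol in electronic energy above the minimum at the reactant end of the path at B3LYP-D3(BJ)/def2-SVP in the gas phase, and beside it stands a barrier of 23.6 kcal/mol in electronic energy above the minimum at the reactant end of the path at ωB97M-V/def2-TZVP//B3LYP-D3(BJ)/def2-SVP in the gas phase.

Now for the question of sequence, which a single geometry cannot answer. Do the bonds change together or one after the other? For the whole set of changing bonds, along the path the bonds change in one stage. Taken one new bond at a time, C3-C7 reaches half of its change at 44% of the stretch of the path in which the bonds change, and C5-C8 reaches half of its change at 59% of that stretch.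

What remains to inspect is the same pair of distances close to the far edge of the stretch, along with their bond orders. The optimised path has this: at 98% of the stretch of the path in which the bonds change the electronic energy at B3LYP-D3(BJ)/def2-SVP in the gas phase is 18.1 kcal/mol below the minimum at the reactant end of the path, with C3-C7 at 1.56 Å (bond order 0.98), C5-C8 at 1.76 Å (0.86). Even so, the point at 98% of that stretch is not the path's end: its energy stands 12.3 kcal/mol above the minimum at the product end of the path. The calculation finds a reaction energy of -30.4 kcal/mol in electronic energy between the minima at the two ends of the path at B3LYP-D3(BJ)/def2-SVP in the gas phase.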